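`C[N+:1](=[CH2:8])[C-:6](c1ccncc1)[CH:9]=[C:5](C)[CH3:4]>>C[N:1]([CH3:8])/[C:6](c1ccncc1)=[CH:9]\[C:5](C)=[CH2:4]`

`CC[C-:6]([N+:1](C)=[CH2:8])[CH:9]=[C:5](C)[CH3:4]>>CC/[C:6]([N:1](C)[CH3:8])=[CH:9]/[C:5](C)=[CH2:4]`

Each of the two reactions drawn here, read from left to right, is a [1,6] shift of hydrogen from a methyl group, cis to the dipole on the far carbon of the vinyl group, to the methylene end of a vinyl azomethine ylide, giving an N-methyl-1-aminodiene.

In both molecules the working skeleton is the same. N1 carries a methyl group, is double-bonded to the methylene carbon C8 and single-bonded to C6; N1 bears the formal positive charge and C6 the formal negative one. C6 is joined to the vinyl carbon C9, and C9 is double-bonded to C5, which carries two methyl groups. One of these methyl groups is C4, and it holds the hydrogen H4 that changes place. In both reactions H4-C8 forms and H4-C4 breaks. N1-C8 drops to a single bond, C9-C6 rises to a double bond, C5-C9 drops to a single bond, and C4-C5 rises to a double bond. The one change between the two lies on C6: the 4-pyridyl member has a 4-pyridyl group there, and the ethyl member has an ethyl group. That group is attached directly to C6, an end of C9-C6, and C6 is neither of the carbons bonded to H4. Each product is a neutral diene with an amino group at its end. N1 is attached to C6 and bears two methyl groups, and C8 is now a methyl carbon. The diene runs through C6, C9, C5 and C4, and a methyl group remains on C5.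

A barrier means, for both members, the height above the reactant at its lowest located minimum; both kinds of energy rest on the geometries computed at B3LYP-D3(BJ)/def2-SVP, and the harmonic frequencies are computed there too; the level B3LYP-D3(BJ)/def2-SVP and the gas phase apply to every barrier here; no lower barrier is named where the two lie within 1.0 kcal/mol; for the free energies every molecule counts as an ideal gas at 1 atm and 298.15 K.

In electronic energy one finds a barrier of 7.9 kcal/mol for the 4-pyridyl member and of 5.7 kcal/mol for the ethyl member; between the two lies a gap of 2.2 kcal/mol, the ethyl member being the lower.

For the 4-pyridyl member the barrier in free energy is 6.1 kcal/mol, for the ethyl member it is 3.9 kcal/mol; the gap is 2.2 kcal/mol, and the lower barrier is the ethyl member's.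

Between electronic energy and free energy the two barriers move by -1.8 kcal/mol (the 4-pyridyl member) and -1.8 kcal/mol (the ethyl member): taken as the ethyl member's barrier less the 4-pyridyl member's, the gap is -2.2 kcal/mol before the change and after, the same to the tenth.

Across 58 counted pairs of 63 reactions in this class, 0.5 kcal/mol is the median size of a barrier's move and 0.4 kcal/mol that of a gap's; eight of ten gaps move by 0.8 kcal/mol or less; of the 32 pairs with a called gap in electronic energy the order is the same in free energy for 24, the other way round for none and too close to call for 8; this pair is one of those counted.

For a further pair of this class, the estimate of the gap in free energy is the gap in electronic energy, to within 0.8 kcal/mol in eight cases of ten; a single barrier moves further, though by less than twice as much: 0.5 kcal/mol in the median against 0.4 kcal/mol; these numbers leave aside how near the harmonic treatment comes to the truth.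

Here the gap moves by 0.0 kcal/mol, which is within the allowance of 0.8 kcal/mol; the ethyl member has the lower barrier in electronic energy and in free energy alike: the order holds.

How often such an estimate holds was counted on some computed cases of the class; for further cases it may hold less often.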